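Start with the groups on the reacting atoms, as drawn: `C[C:1](=[O:2])[N:4](C(F)(F)F)[Si:5](C)(C)C>>C/[C:1]([O:2][Si:5](C)(C)C)=[N:4]\C(F)(F)F`. The step drawn here, read from left to right, is a 1,3-shift of a silyl group from nitrogen to oxygen.

The reactant is an amide of acetic acid with no hydrogen on its nitrogen. C1 is the carbonyl carbon: it carries a methyl group, a double bond to O2 and a single bond to N4. N4 has three different substituents: C1, a trifluoromethyl group and a trimethylsilyl group. That silyl group is attached through Si5, which bears three methyl groups besides N4. O2 is bonded to C1 alone and carries nothing else. Neither molecule has a ring as drawn, and neither carries a formal charge. N4 and O2 are both neighbours of C1, so the reacting atoms make an open chain running from Si5 through N4 and C1 to O2.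

Four bonds change in this step. The new bond Si5-O2 forms, and Si5-N4 breaks. N4-C1 rises to a double bond, and C1-O2 drops to a single bond. The methyl group on C1, the trifluoromethyl group on N4 and the three methyl groups on Si5 keep their attachments throughout. In the product, O2 bears the trimethylsilyl group, and N4 has two neighbours, the trifluoromethyl group and C1. Across the new double bond, the drawing places the trifluoromethyl group on the same side as the methyl group on C1.

Barriers from the reactant at its lowest located minimum, in electronic energy, in the gas phase, on geometries optimised at B3LYP-D3(BJ)/def2-SVP. This step's barrier is 15.3 kcal/mol at B3LYP-D3(BJ)/def2-SVP and 13.5 kcal/mol at ωB97M-V/def2-TZVP: it moves by -1.8 kcal/mol. Over 92 steps of the class, computed alike, that change has a median of -2.1 kcal/mol; its middle eight tenths run from -3.6 kcal/mol to -1.5 kcal/mol: this step lies inside that span. The barrier at B3LYP-D3(BJ)/def2-SVP with the class's median added came within 1.5 kcal/mol of the barrier at ωB97M-V/def2-TZVP in eight of ten or more of these steps: allow for as much on a next step of the class. For this step the sum is 13.2 kcal/mol and the barrier at ωB97M-V/def2-TZVP 13.5 kcal/mol: 0.3 kcal/mol apart, within the allowance; without the median added the miss is 1.8 kcal/mol; this step is one of the 92 steps counted.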